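Which bonds have to be made and broken? In the reaction as drawn, `C[C:6]#[N+:2][CH-:1]/[C:5](C)=[N:7]/C1CC1>>C[c:6]1[n:2][cH:1][c:5](C)[n:7]1C1CC1`, one bond has to be made, C6-N7, and none has to be broken.

As drawn, from left to right, this step is a ring closure of a C-imidoyl nitrile ylide to an imidazole.

What stands on the left? An open chain runs through C6, N2, C1, C5 and N7. C6 carries a methyl group and is triply bonded to N2, which has a formal plus charge. C1 bears one hydrogen and a formal minus charge. C5 carries another methyl group and is doubly bonded to N7, and N7 bears a cyclopropyl group.

What stands on the right? The new bond C6-N7 joins the two ends of the chain, and those five atoms make up the five-membered ring of a neutral imidazole. Both formal charges are gone. C6 now stands between the two ring nitrogens, N7 has three bonded neighbours, and N2 has two.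

Which of the drawn bonds change their order? With the ring drawn in alternating single and double bonds, C5-N7 drops to a single bond, C1-C5 rises to a double bond, and the triple bond C6-N2 becomes a double bond.

Both levels are run on one set of geometries, from B3LYP-D3(BJ)/def2-SVP; electronic energies in the gas phase are used throughout; by reaction energy is meant the difference between the reactant and the product, each at its lowest located minimum. This step's reaction energy is -58.2 kcal/mol at B3LYP-D3(BJ)/def2-SVP and -55.0 kcal/mol at B3LYP-D3(BJ)/def2-TZVP, a shift of +3.2 kcal/mol. In this class, with 43 steps counted, the median shift is +3.0 kcal/mol and eight of ten fall between +2.6 kcal/mol and +3.6 kcal/mol; this step, one of those counted, lies inside that span. For a further step of this class, the estimate of the reaction energy at B3LYP-D3(BJ)/def2-TZVP is the value at B3LYP-D3(BJ)/def2-SVP plus 3.0 kcal/mol, give or take 0.6 kcal/mol, as far as that span reaches from the median; what the margin covers is the shift's spread among the counted steps, not the error of either level. This step by the rule: -58.2 kcal/mol plus 3.0 kcal/mol comes to -55.2 kcal/mol, where B3LYP-D3(BJ)/def2-TZVP gives -55.0 kcal/mol, 0.2 kcal/mol away, inside the margin. This step's reaction energy is better taken from ωB97M-V/def2-TZVP, which on the same geometries gives -65.7 kcal/mol.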